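`FC(F)(F)[C:3]#[N+:2][S-:8].C1C[C:7](=[O:5])C1`

Notes on this step: a trifluoromethyl group sits on C3 of the nitrile sulfide, and the carbonyl carbon C7 of the ketone carries the two methylene groups of its ring. The step as drawn: `FC(F)(F)[C:3]#[N+:2][S-:8].C1C[C:7](=[O:5])C1>>FC(F)(F)[C:3]1=[N:2][S:8][O:5][C:7]12CCC2`.

The step drawn here, read from left to right, is a 1,3-dipolar cycloaddition of a nitrile sulfide to a carbonyl group. This way round is one of two ways in which these two partners could add; calculation alone does not settle which way such partners take in an experiment.

Left-hand partner: `FC(F)(F)[C:3]#[N+:2][S-:8]`, the nitrile sulfide. C3 is joined to N2 by a triple bond. N2 carries a formal positive charge and S8, at the end of the chain, a formal negative charge; S8 bears no further substituent. Right-hand partner: `[O:5]=[C:7]1CCC1`, cyclobutanone, a ketone with a four-membered carbon ring. Its carbonyl group is C7 double-bonded to O5, with O5 as the terminal atom.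

The right-hand side is a single neutral molecule, `FC(F)(F)[C:3]1=[N:2][S:8][O:5][C:7]12CCC2`, a spiro compound whose new five-membered ring holds two carbons, a nitrogen, a sulfur and an oxygen. C7 is the spiro atom, shared with the four-membered ring. Two bonds form: C3-C7 links the nitrile carbon to the carbonyl carbon, and S8-O5 links the sulfur end to the carbonyl oxygen. C3-N2 drops to a double bond, and C7-O5 drops to a single bond. C7 is a carbonyl carbon on the left and a saturated carbon with four single bonds on the right. The formal charges on N2 and S8 are gone on the product side.

The two reaction energies told here are taken between the separate, relaxed molecules of the two sides, as the product side's energy less the reactant side's; the geometries, the harmonic frequencies and the energies all come from one level, B3LYP-D3(BJ)/def2-SVP in the gas phase; throughout this class two molecules become one; free energies are for ideal gases at 298.15 K, each species at 1 atm. For this step the calculation gives a reaction energy of -22.5 kcal/mol in electronic energy and of -4.2 kcal/mol in free energy: its correction is +18.3 kcal/mol. Two molecules end as one, so free motion has turned into vibration: the entropy term alone comes to +15.9 kcal/mol; the rest of the correction, +2.4 kcal/mol, is zero-point energy and thermal enthalpy. Taking every class together, over 22,021 computed steps in which two molecules become one, none larger than 28 non-hydrogen atoms, the corrections centre on a median of +18.1 kcal/mol, with four in five between +16.1 kcal/mol and +19.7 kcal/mol; so a step of no known class is estimated by its electronic reaction energy plus 18.1 kcal/mol, with 2.0 kcal/mol as the margin. That count is mostly of cycloadditions, though, and a whole class of any kind can lie outside its margin, often at about 15 kcal/mol. Among 63 counted steps of this class the median correction is +17.1 kcal/mol; +15.7 kcal/mol to +18.1 kcal/mol holds four in five; this step's own correction lies over that range. For a further step of the class: add 17.1 kcal/mol to its electronic reaction energy to obtain the one in free energy; margin 1.4 kcal/mol, that range's farthest reach from its median; such a margin covers the correction alone and says nothing of how accurate either reaction energy is. Worked on this step, the rule by the count of molecules gives -4.4 kcal/mol; computed: -4.2 kcal/mol; 0.2 kcal/mol apart, inside the count's margin of 2.0 kcal/mol. With the class known, -22.5 kcal/mol plus 17.1 kcal/mol comes to -5.4 kcal/mol, which leaves 1.2 kcal/mol to the computed -4.2 kcal/mol, inside the class's margin of 1.4 kcal/mol; on this step the rule by the count of molecules is the closer of the two; a step beyond the end of the class's range that lies nearer the median can still lie inside the class's margin, which is that range's longer side. With the geometries unchanged, a better level, ωB97M-V/def2-TZVP, gives this step an electronic reaction energy of -33.7 kcal/mol.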